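Begin with the drawing: `O=C(/C=C/C1=CC[C@H]2[C@@]([C@@H]1[CH:2]=[O:6])(C)CCCC2(C)C)OC.C1C[N:8]([C@H]([C:7](=O)[OH:5])C1)/[CH:1]=[CH:11]/C>>C(=C\C(OC)=O)/C1=CC[C@H]2[C@](CCCC2(C)C)(C)[C@@H]1[C@H:2]([OH:6])[C@@H:11](C)/[CH:1]=[N+:8]1\[C@H]([C:7](=O)[O-:5])CCC1`. C2 is an aldehyde carbon, double-bonded to O6, and it hangs on a ring carbon that has the ring alkene carrying the unsaturated ester chain on one side and a methyl-bearing quaternary ring carbon on the other. C11 carries a methyl group and is double-bonded to C1, and C1 sits on N8. The nitrogen's ring in the propanal proline enamine has five members. Next to N8 on that ring stands the carboxylic acid, with H5 on O5.

Between the two sides, C2-C11 forms, O6-H5 forms and H5-O5 breaks. C1-C11 becomes a single bond, N8-C1 turns into a double bond and C2-O6 turns into a single bond. The drawing shows an addition of a proline enamine to an aldehyde.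

How high is the saddle point of this step? Which number carries the name barrier, and what moves it?

Before any number: the zero is the isolated molecules, in gas-phase electronic energy, unless noted. The origin of both energies and geometries is a neural network potential named OrbMol v2. The calculation gives this saddle point a barrier of 7.3 kcal/mol above the separate molecules, in electronic energy. The path was traced from one initial conformer.

Now the kind of energy. The barrier measured from the separate molecules grows by 16.2 kcal/mol once free energy (low modes treated after Grimme, 298 K, 1 atm) replaces electronic energy. The treatment of low modes after Grimme gives each vibration an entropy between that of a harmonic oscillator and that of a free rotor, closer to the rotor the softer the vibration, while zero-point energy and enthalpy stay harmonic. With that treatment the step shows a barrier of 23.5 kcal/mol above the separated molecules, in free energy.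

Now the zero of the count. Two partners give that zero two possible places. Counting from the complex of the two partners instead of the isolated molecules puts 12.9 kcal/mol on the electronic barrier. Electronic energy here puts the saddle point at a barrier of 20.2 kcal/mol above the partners' complex, in electronic energy. In free energy the same saddle point carries a barrier of 21.2 kcal/mol above the complex of both partners, in free energy.

Where does the step lead? This step has a reaction energy of 4.7 kcal/mol between the path's two minima (from the complex, not from the separated molecules), in electronic energy. The potential was trained to match ωB97M-V/def2-TZVPD. The energy of the saddle point was lowered by three tenths of a kcal/mol, to match DFT on steps of this kind.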